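`CC[C@:6]1(c2ccccn2)[CH2:7][C:9](=O)[O:2]1`

Notes to self, structures first: the ring carbon C6 carries an ethyl group and a pyridine ring, the pyridine joined through the carbon next to its nitrogen, and C6 has the methylene carbon C7 and the oxygen O2 as its ring neighbours. The step as drawn: `CC[C@:6]1(c2ccccn2)[CH2:7][C:9](=O)[O:2]1>>CC[C:6](c1ccccn1)=[O:2].O=[C:9]=[CH2:7]`. As drawn, from left to right, this step is a [2+2] cycloreversion of a beta-lactone to a ketene and a carbonyl compound.

Now the rest of the reactant. It holds one four-membered ring beside the six-membered pyridine ring. Going round the small ring: C6, C7, C9, O2, then back to C6. C9 is the carbonyl carbon: it bears an exocyclic oxygen and is bonded to C7 and O2 in the ring. C7 bears two hydrogens and nothing else beyond its ring neighbours. O2 bears no substituent; it simply links C6 to C9. C6 is the one stereocentre as drawn, with four different groups on it: ethyl, pyridine, C7 and O2. The pyridine nitrogen is bonded to no reacting atom.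

Two bonds break: C7-C6 and O2-C9. They share no atom. The remaining two ring bonds survive, and each rises to a double bond: C7-C9 and C6-O2. One molecule gives two, with C6 and O2 in one fragment and C7 and C9 in the other.

What is new: `CC[C:6](=[O:2])c1ccccn1` is a ketone, with a double bond from C6 to O2, and C6 is no longer a stereocentre. `[CH2:7]=[C:9]=O` is ketene, with C9 doubly bonded to C7 as well as to its oxygen, and C7 is now a methylene end.

In this class one molecule passes through the saddle point; level, geometries and harmonic frequencies: B3LYP-D3(BJ)/def2-SVP, gas phase; both barriers count from the reactant at its lowest located minimum. Added here is the change in zero-point energy, the energy that a molecule's vibrations keep even at absolute zero. 48.3 kcal/mol in electronic energy, 45.6 kcal/mol with zero-point energy: a correction of -2.7 kcal/mol. 166 reactions counted for the class: a median correction of -3.0 kcal/mol, four in five between -3.5 kcal/mol and -2.6 kcal/mol. For a further reaction of the class: its electronic barrier less 3.0 kcal/mol, margin 0.5 kcal/mol: enough in at least four of five counted reactions. Here: 45.3 kcal/mol with the median correction, 45.6 kcal/mol by the calculation: 0.3 kcal/mol apart, inside the margin. B3LYP-D3(BJ)/def2-SVP puts this step's electronic barrier too low: on the same geometries ωB97M-V/def2-TZVP gives 55.6 kcal/mol.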